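`c1coc([C@@H:2]2[CH:3]=[CH:9][CH2:6][N:4]=[N:7]2)c1`

C2-N7 and C6-N4 are the two bonds that have to break in this reaction, and C2-C3, C9-C6, N4-N7 and C3-C9 are the four that have to change their order: `c1coc([C@@H:2]2[CH:3]=[CH:9][CH2:6][N:4]=[N:7]2)c1>>c1coc(/[CH:2]=[CH:3]\[CH:9]=[CH2:6])c1.[N:7]#[N:4]`. The step drawn here, read from left to right, is a retro-Diels-Alder loss of dinitrogen from a 3,6-dihydropyridazine to a diene.

What are you looking at in the reactant? It is a six-membered ring of four carbons and two nitrogens, and you walk round it as C2, C3, C9, C6, N4, N7 and back to C2. Two of those ring bonds are drawn double, C3-C9 and N4-N7, and the other four are drawn single. What sits at the reacting atoms? C2 carries one hydrogen and a furan ring, attached through the furan carbon next to its oxygen. C2 is a stereocentre as drawn. C6 is a methylene carbon with two hydrogens. C3 and C9 carry one hydrogen each, and N4 and N7 carry nothing beyond their ring bonds. The furan ring is the one substituent on the six-membered ring.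

How do the bonds change? C2-N7 breaks and C6-N4 breaks, and the two nitrogens leave the ring as one molecule. N4-N7, a double bond in the ring, is a triple bond in the dinitrogen. C2-C3 rises to a double bond, C9-C6 rises to a double bond, and C3-C9 drops to a single bond. What do you have on the carbon side? You have an open chain of four carbons with the furan ring on C2 and a methylene end at C6, and the furan ring and C9 stand on the same side of the new C2-C3 double bond.

Both barriers are electronic energies in the gas phase, counted from the reactant at its lowest located minimum, on geometries from B3LYP-D3(BJ)/def2-SVP. +1.5 kcal/mol: by so much this step's barrier moves from M06-2X/def2-TZVP, 11.2 kcal/mol, to ωB97M-V/def2-TZVP, 12.7 kcal/mol. The 326 steps of its class computed alike show +1.1 kcal/mol in the median for that change, eight of ten between +0.9 kcal/mol and +1.5 kcal/mol: this step lies at the upper edge of that span. Add the class's median to a barrier at M06-2X/def2-TZVP: in eight of ten or more of these steps the sum lay within 0.4 kcal/mol of the barrier at ωB97M-V/def2-TZVP; on a next step of the class allow for as much. For this step the sum is 12.3 kcal/mol and the barrier at ωB97M-V/def2-TZVP 12.7 kcal/mol: 0.4 kcal/mol apart, within the allowance.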